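Student: What happens when these two molecules meet, and what does it take?

Tutor: How high is the barrier between them and their joined product? We will get to that number by way of the structures, so start with the drawing: `O=C1CC/[N+:6](=[CH:2]\C2CC2)[N-:1]1.N#CC[N:4]=[CH2:3]>>N#CC[N:4]1[C@H:2](C2CC2)[N:6]2CCC(=O)[N:1]2[CH2:3]1`.

As drawn, from left to right, this step is a 1,3-dipolar cycloaddition of an azomethine imine to an imine.

Partner A is `O=C1CC/[N+:6](=[CH:2]\C2CC2)[N-:1]1`, which bears N1, C2 and N6, and partner B is `[CH2:3]=[N:4]CC#N`, which bears C3 and N4.

Look at each one in turn. Partner A carries a five-membered ring with a carbonyl group. In that ring, the positive nitrogen N6 is doubly bonded to C2, which lies outside the ring and bears a cyclopropyl group. The negative nitrogen N1 is bonded to N6 and to the carbonyl carbon. In partner B, N4 is doubly bonded to the methylene end C3 and bears the cyanomethyl group.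

Now compare the two sides. Two bonds form, C2-N4 and N1-C3. C2-N6 drops to a single bond, and N4-C3 drops to a single bond. The product has two five-membered rings that share a bond.

The drawing leaves several things open. How long are the new bonds at the saddle point? How far has each come? Does the path stop anywhere on the way?

The optimised endo transition state has 2.16 Å for C2-N4 and 1.86 Å for N1-C3 at the transition state.

By bond order is meant the Wiberg bond order in the IAO basis, by charge the IAO charge, at B3LYP-D3(BJ)/def2-SVP. How far has each new bond come? C2-N4 has made 34% of its change in bond order at the transition state, and N1-C3 has made 52% of its change in bond order. And the two bonds that drop to single bonds? The calculation has a C2-N6 bond order of 1.37 and an N4-C3 bond order of 1.42.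

Where does this structure lie between the two ends? The saddle point is central. Is there a stop along the way? Along the path the bonds change in one stage.

What about charge on the two nitrogens that take part in the new bonds? On N1 the calculation shows a charge of -0.37 e on N1 at the reactant end of the path and then a charge of -0.26 e on N1 at the transition state. On N4 it shows a charge of -0.30 e on N4 at the reactant end of the path and then a charge of -0.39 e on N4 at the transition state.

Now for your question about energy. The setting, unless another is named: electronic energy, ωB97M-V/def2-TZVP//B3LYP-D3(BJ)/def2-SVP, the gas phase, with a barrier measured from the separated molecules.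

The climb comes out as a 0.9 kcal/mol barrier above the separated molecules, in electronic energy at ωB97M-V/def2-TZVP//B3LYP-D3(BJ)/def2-SVP in the gas phase.

The same saddle point also has a second figure, a 15.0 kcal/mol barrier above the complex of the two partners, in electronic energy at ωB97M-V/def2-TZVP//B3LYP-D3(BJ)/def2-SVP in the gas phase.

What does it cost to bend each partner into shape? The electronic distortion energy of partner B at B3LYP-D3(BJ)/def2-SVP in the gas phase, 11.7 kcal/mol, is smaller than that of partner A, 13.3 kcal/mol.

Against that cost stands an electronic interaction energy of -27.0 kcal/mol between the two distorted partners at the transition state at B3LYP-D3(BJ)/def2-SVP in the gas phase.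

And where does the step end? It ends with a reaction energy of -38.2 kcal/mol between the separate, relaxed molecules of the two sides, in electronic energy at ωB97M-V/def2-TZVP//B3LYP-D3(BJ)/def2-SVP in the gas phase.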